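Here is the problem as it is set. Take the step `CC(C[CH:6](C)C)[C:4](=O)[OH:3]>>CC1C[C:6](C)(C)[C:4]1=O.[OH2:3]`. What is the barrier, and how long are the four changing bonds C6-C4, O3-H6, C6-H6 and C4-O3 at the transition state? The convention for your answer is this: energies are given in electronic energy at B3LYP-D3/TZVP in the gas phase, unless something else is named, and a barrier is counted from the reactant as the data set optimised it on its own. The saddle point and the energies, at B3LYP-D3/TZVP, come from the RGD1 data set, which assigned the saddle point to this reaction with a trained classifier and reports no path followed from it at a DFT level; ours, on the data set's geometries, are the bond orders and charges, at B3LYP-D3(BJ)/def2-SVP.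

Now to the solution, and you begin with the drawn structures. The reactant `C[CH:6](C)CC(C)[C:4](=O)[OH:3]` is a carboxylic acid with a branched chain. C4 is the carboxyl carbon, and it carries the hydroxyl oxygen O3. C6 is the chain carbon that bears two methyl groups and the hydrogen H6. Count along the chain from C4 to C6 and you find two carbons between them. What do the products tell you? In `CC1C[C:6](C)(C)[C:4]1=O` the carbons C6 and C4 are bonded, so a ring of four carbons has closed, with the carbonyl group in it. The other product is water, made of O3, its own hydrogen and H6.

Which bonds change, then? The bond C6-C4 forms and the bond O3-H6 forms. The bond C6-H6 breaks and the bond C4-O3 breaks. The four reacting atoms make a ring of four atoms at the saddle point.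

How high would you put the barrier from the structures alone? The forecaster reasoned that a hydrogen handed over inside a four-atom ring would have to bend away from a straight line, at a heavy cost. It reasoned that the hydroxyl group should be a poor leaving group when nothing protonates it beforehand. The forecaster argued that this same oxygen would have to pull a hydrogen off a saturated tertiary carbon with nothing to activate it. The forecaster thought that closing a four-membered carbon ring would add to the cost. In the forecaster's view the two methyl groups on C6 would weaken the bond to hydrogen only slightly. From all this it expected a very high barrier.

For this step the calculation gives a barrier of 88.1 kcal/mol in electronic energy at B3LYP-D3/TZVP in the gas phase (above the reactant as the data set optimised it on its own). On the height of the barrier: the blind forecast of 85.0 kcal/mol for the barrier in electronic energy at B3LYP-D3/TZVP in the gas phase (above the reactant as the data set optimised it on its own) came out 3.1 kcal/mol too low.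

What about the two sides of the step? The calculation gives a reaction energy of 34.8 kcal/mol in electronic energy at B3LYP-D3/TZVP in the gas phase (between the molecules of the two sides, each as the data set optimised it on its own). For the way back from ketone and water it gives a 53.3 kcal/mol reverse barrier in electronic energy at B3LYP-D3/TZVP in the gas phase (above the separate products, each as the data set optimised it on its own).

Next comes the geometry. The forecaster expected the new carbon-carbon bond to be well short of made at the saddle point. It reasoned that the bond from carbon to hydrogen should be stretched substantially, since hydrogen transfer should run somewhat ahead of ring closure. The saddle point of the calculation shows lengths of 2.09 Å for C6-C4 and 1.23 Å for O3-H6 and 1.46 Å for C6-H6 and 1.91 Å for C4-O3 at the transition state. On the carbon-carbon distance: the forecast of 2.10 Å for C6-C4 came out 0.01 Å too long, which counts as a hit. On the carbon-hydrogen distance: the forecast of 1.40 Å for C6-H6 came out 0.06 Å too short, which counts as a hit.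

How far has each bond changed? You need a yardstick for that: the charges are IAO charges and the bond orders are of Wiberg's kind, in the IAO basis, at B3LYP-D3(BJ)/def2-SVP on the data set's geometries. On the two bonds at C6: C6-C4 has made 36% of its change in bond order at the transition state, and C6-H6 has made 66% of its change in bond order. On the two bonds at O3: O3-H6 has made 45% of its change in bond order, and C4-O3 has made 64% of its change in bond order. Set the bonds at C6 side by side: at the transition state, C6-H6 is further along than C6-C4. For all four bonds, on average the four forming and breaking bonds stand at 53% of their change in bond order at the transition state, and the saddle point is central.

Answer: a barrier of 88.1 kcal/mol in electronic energy at B3LYP-D3/TZVP in the gas phase (above the reactant as the data set optimised it on its own); C6-C4 at 2.09 Å and O3-H6 at 1.23 Å and C6-H6 at 1.46 Å and C4-O3 at 1.91 Å at the transition state.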